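The azide `CS(=O)(=O)[N:3]=[N+:7]=[N-:9]` carries a sulfonyl group on N3, and its other end is the terminal N9. The alkene `[CH2:4]=[C:8](C)C` has a bare methylene end, C4, and two methyl groups on C8. In the alkene `[CH2:4]=[C:8](C)C=O`, a formyl group stands on C8 in place of one of these methyl groups. The reaction of the methyl member is drawn as `CS(=O)(=O)[N:3]=[N+:7]=[N-:9].C[C:8](C)=[CH2:4]>>CS(=O)(=O)[N:3]1[N:7]=[N:9][CH2:4][C:8]1(C)C`. Two bonds form, N3-C8 and N9-C4, and the product holds a ring of five atoms. The group that varies sits directly on C8, an atom that takes up a new bond.

From the structures one would expect the sulfonyl group to make the azide an electrophile, with a barrier governed by how well the alkene can donate electron density. The forecaster reasoned that two methyl groups on C8 should raise the filled orbital of the alkene and make the double bond a good donor. A formyl group on C8 would do the opposite, since it should withdraw density and lower that orbital. The forecaster argued that conjugation of the formyl group with the double bond would be partly broken as C8 pyramidalizes, at an added energy cost. The forecaster judged that a lower empty orbital on the formyl alkene would not compensate, because the azide should be a poor donor. The forecaster concluded that the methyl member should have the lower barrier and put a figure on the gap.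

Unless something else is named, an energy here is an electronic energy at ωB97M-V/def2-TZVP on geometries from B3LYP-D3(BJ)/def2-SVP in the gas phase and a barrier is counted from the separated molecules. On the ordering of the two barriers, the blind forecast that the methyl member would have the lower barrier holds: the barrier in electronic energy above the separated molecules at ωB97M-V/def2-TZVP//B3LYP-D3(BJ)/def2-SVP in the gas phase for the formyl member, 19.8 kcal/mol, is higher than that for the methyl member, 17.8 kcal/mol. The blind forecast of 4.0 kcal/mol for the gap by which the methyl member would lie below the other, both barriers taken in electronic energy above the separated molecules at ωB97M-V/def2-TZVP//B3LYP-D3(BJ)/def2-SVP in the gas phase, came out 2.0 kcal/mol too large, which counts as a hit. In the calculation, the barrier in electronic energy above the separated molecules at ωB97M-V/def2-TZVP//B3LYP-D3(BJ)/def2-SVP in the gas phase of the formyl member lies 2.0 kcal/mol above that of the methyl member. The barrier in electronic energy above the separated molecules at B3LYP-D3(BJ)/def2-SVP in the gas phase for the formyl member, 11.7 kcal/mol, is higher than that for the methyl member, 10.2 kcal/mol.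

The question at C8 comes next: how long is N3-C8 at each saddle point? N3-C8 at the transition state of the methyl member, 2.29 Å, is longer than that bond at the transition state of the formyl member, 2.22 Å. And at the methylene end, how long is N9-C4? N9-C4 at the transition state of the formyl member, 2.03 Å, is shorter than that bond at the transition state of the methyl member, 2.12 Å. N9-C4 at the transition state of the methyl member, 2.12 Å, is shorter than N3-C8, 2.29 Å, and N9-C4 at the transition state of the formyl member, 2.03 Å, is shorter than N3-C8, 2.22 Å.

How far has each bond come? The bond orders are of Wiberg's kind, in the IAO basis, at B3LYP-D3(BJ)/def2-SVP. The share of its change in bond order that N3-C8 has made at the transition state of the methyl member, 25%, and that at the transition state of the formyl member, 27%, are about the same. N9-C4 has covered 38% of the way to its product bond order at the transition state of the methyl member, and N9-C4 has covered 43% of the way to its product bond order at the transition state of the formyl member. The transition state is early in both members. For the product side, the reaction energy in electronic energy between the separate, relaxed molecules of the two sides at ωB97M-V/def2-TZVP//B3LYP-D3(BJ)/def2-SVP in the gas phase for the methyl member, -31.0 kcal/mol, is lower than that for the formyl member, -25.0 kcal/mol.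

How does the barrier go with the N3-C8 distance at the transition state?

In this pair the lower barrier in electronic energy above the separated molecules at ωB97M-V/def2-TZVP//B3LYP-D3(BJ)/def2-SVP in the gas phase goes with the longer N3-C8 distance at the transition state.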